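The bonds at stake can be read off the equation `[CH:6]#[N+:1][NH-:9].c1coc([C:5]#[CH:7])n1>>c1coc(-[c:5]2[nH:9][n:1][cH:6][cH:7]2)n1`. Two bonds form, C6-C7 and N9-C5, and no bond is drawn as breaking. As drawn, from left to right, this step is a 1,3-dipolar cycloaddition of a nitrile imine to an alkyne. In `[CH:6]#[N+:1][NH-:9]` a chain of three atoms runs from C6 through N1 to N9. C6 and N9 each bear one hydrogen, C6-N1 is drawn as a triple bond, N1 carries the formal positive charge and N9 the formal negative charge. In `[CH:7]#[C:5]c1ncco1` the triple bond C7-C5 joins the terminal carbon C7 to C5, which is attached to a five-membered ring holding oxygen and nitrogen. The two ends of the chain meet the two alkyne carbons: C6 bonds to C7, and N9 bonds to C5. A new five-membered ring thus closes through C5, N9, N1, C6 and C7. In the product as drawn, the formal charges on N1 and N9 are gone, and N9 still bears its hydrogen.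

The saddle point of this step, where the reacting atoms form a ring of five atoms, was optimised at B3LYP-D3(BJ)/def2-SVP in the gas phase, as were the minima on both sides. B3LYP-D3(BJ)/def2-TZVP and M06-2X/6-31G(d) enter as single points on those geometries. How high is the barrier at the level of the geometries, what does each single point give, and how far apart do the numbers stand? What follows is electronic energy at B3LYP-D3(BJ)/def2-SVP in the gas phase wherever nothing else is named, with each barrier counted from the separated molecules. The optimised structures give a 2.9 kcal/mol barrier above the separated molecules, in electronic energy at B3LYP-D3(BJ)/def2-SVP in the gas phase. The first single point yields a 5.5 kcal/mol barrier above the separated molecules, in electronic energy at B3LYP-D3(BJ)/def2-TZVP//B3LYP-D3(BJ)/def2-SVP in the gas phase. The second single point yields a 3.6 kcal/mol barrier above the separated molecules, in electronic energy at M06-2X/6-31G(d)//B3LYP-D3(BJ)/def2-SVP in the gas phase.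

What energy separates the two sides of the equation? The optimised structures give a reaction energy of -116.2 kcal/mol between the separate, relaxed molecules of the two sides, in electronic energy at B3LYP-D3(BJ)/def2-SVP in the gas phase. The first single point yields a reaction energy of -108.0 kcal/mol between the separate, relaxed molecules of the two sides, in electronic energy at B3LYP-D3(BJ)/def2-TZVP//B3LYP-D3(BJ)/def2-SVP in the gas phase. The second single point yields a reaction energy of -122.3 kcal/mol between the separate, relaxed molecules of the two sides, in electronic energy at M06-2X/6-31G(d)//B3LYP-D3(BJ)/def2-SVP in the gas phase.

How far does each barrier lie from the one at the level of the geometries? For the first single point, from B3LYP-D3(BJ)/def2-SVP to B3LYP-D3(BJ)/def2-TZVP//B3LYP-D3(BJ)/def2-SVP the barrier, counted from the separated molecules, rises by 2.6 kcal/mol; both barriers are in electronic energy in the gas phase. For the second, from B3LYP-D3(BJ)/def2-SVP to M06-2X/6-31G(d)//B3LYP-D3(BJ)/def2-SVP the barrier, counted from the separated molecules, moves by 0.7 kcal/mol, which counts as about the same; both barriers are in electronic energy in the gas phase.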